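`O=[C:1]1[O:11][C@@H:8]2[CH:4]=[CH:2][C@@:9]1(F)[CH:6]=[CH:10]2`

The two structures differ at a single position: the group on C6 is hydrogen in one member and 4-methoxyphenyl in the other. The hydrogen member reacts as `O=[C:1]1[O:11][C@@H:8]2[CH:4]=[CH:2][C@@:9]1(F)[CH:6]=[CH:10]2>>O=[C:1]=[O:11].F[c:9]1[cH:2][cH:4][cH:8][cH:10][cH:6]1`, the 4-methoxyphenyl member as `COc1ccc([C:6]2=[CH:10][C@@H:8]3[O:11][C:1](=O)[C@@:9]2(F)[CH:2]=[CH:4]3)cc1>>O=[C:1]=[O:11].COc1ccc(-[c:6]2[c:9](F)[cH:2][cH:4][cH:8][cH:10]2)cc1`. In each reactant, C9 carries the fluorine and is bonded to the carbonyl carbon C1, C1 is bonded to O11, and O11 is bonded to C8. In both members C9-C1 and C8-O11 break. In the same step O11-C1 rises to a double bond, while C9-C2, C9-C6, C4-C8 and C8-C10 gain double-bond character. Carbon dioxide leaves, and a benzene ring carrying the fluorine remains. The varied group stands on neither breaking bond. Its carbon, C6, is bonded to C9, an atom that loses a bond, and C10 lies between C6 and C8, the atom at the end of the other breaking bond.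

What does the change on C6 do to the barrier? Does C9-C1, beside the substituted atom, stretch to the same length in the two transition states? And what of C8-O11, at the other end of the departing unit? Unless something else is named, an energy here is an electronic energy at ωB97M-V/def2-TZVP on geometries from B3LYP-D3(BJ)/def2-SVP in the gas phase, and a barrier is counted from the reactant at its lowest located minimum. From the hydrogen member to the 4-methoxyphenyl member the barrier in electronic energy above the reactant at its lowest located minimum at ωB97M-V/def2-TZVP//B3LYP-D3(BJ)/def2-SVP in the gas phase goes down by 1.1 kcal/mol, from 18.0 kcal/mol to 16.9 kcal/mol.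

The transition states come next. Bond orders are Wiberg bond orders in the IAO basis, at B3LYP-D3(BJ)/def2-SVP. At the bond beside the changed position, C9-C1 at the transition state of the hydrogen member, 1.78 Å, is longer than that bond at the transition state of the 4-methoxyphenyl member, 1.73 Å. The other breaking bond shows C8-O11 at 1.89 Å at the transition state of the hydrogen member, against C8-O11 at 1.92 Å at the transition state of the 4-methoxyphenyl member. How much of the bond change has happened by this point? The mean share of their change in bond order that the two breaking bonds have made at the transition state of the hydrogen member, 38%, and that at the transition state of the 4-methoxyphenyl member, 36%, are about the same, and the transition state is early in both members. Which breaking bond has come further within each member? C8-O11 is further along than C9-C1 at the transition state of the hydrogen member, and C8-O11 is further along than C9-C1 at the transition state of the 4-methoxyphenyl member. How evenly do the two bonds change? The synchronicity at the transition state of the hydrogen member, 0.79, is larger than that at the transition state of the 4-methoxyphenyl member, 0.68.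

Where does the step end? The reaction energy in electronic energy between the separate, relaxed molecules of the two sides at ωB97M-V/def2-TZVP//B3LYP-D3(BJ)/def2-SVP in the gas phase for the hydrogen member, -48.9 kcal/mol, is lower than that for the 4-methoxyphenyl member, -46.5 kcal/mol. The same pair of barriers can also be read at the level used for the geometries: the barrier in electronic energy above the reactant at its lowest located minimum at B3LYP-D3(BJ)/def2-SVP in the gas phase for the hydrogen member, 13.1 kcal/mol, is higher than that for the 4-methoxyphenyl member, 11.8 kcal/mol.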